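`C[C@@:5](C(=O)C(F)(F)F)([CH2:6][CH:8]=[CH2:1])[CH:4]=[CH2:7]`

C1-C7 and C6-C5 are the two bonds to make and break in `C[C@@:5](C(=O)C(F)(F)F)([CH2:6][CH:8]=[CH2:1])[CH:4]=[CH2:7]>>C/[C:5](C(=O)C(F)(F)F)=[CH:4]\[CH2:7][CH2:1][CH:8]=[CH2:6]`. As drawn, from left to right, this step is a Cope rearrangement.

What is the molecule on the left? It is an open chain built around one quaternary carbon, C5, which is a stereocentre. Four groups sit on C5: a methyl group, a carbonyl group whose carbon bears a trifluoromethyl group, a vinyl group made up of C4 and C7, and an allyl group made up of C6, C8 and C1. The molecule has two carbon-carbon double bonds, C4-C7 and C1-C8. Its two methylene ends, C7 and C1, carry hydrogens alone.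

What happens to the bonds between these atoms? C1-C7 forms, and it joins those two methylene ends. C6-C5 breaks, and the allyl group loses its link to the quaternary carbon. C4-C7 drops to a single bond, and C1-C8 drops to a single bond. C5-C4 rises to a double bond, and C8-C6 rises to a double bond.

What is the molecule on the right? It is again an open chain, and the stereocentre is gone. C5 now carries the methyl group and the carbonyl group and is doubly bonded to C4, which bears one hydrogen. From C4 the chain runs through two neighbouring methylene groups, C7 and C1, to C8, and it ends in the methylene group C6, doubly bonded to C8. The carbonyl group stands directly on the new double bond at C5.

What do the reacting atoms bear? Every group other than hydrogen sits on one atom, C5: the methyl group and the carbonyl group with its trifluoromethyl group. C4 and C8 each carry one hydrogen, and C1, C6 and C7 each carry two hydrogens in the reactant.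

What shape do these atoms take on the way? At the saddle point C1, C7, C4, C5, C6 and C8 form a ring of six atoms, a chair, and the carbonyl group on C5 is s-cis to the developing C5-C4 double bond.

How far a bond has come means the share that it has made of its change in Wiberg bond order between the path's two ends; energies are electronic, at B3LYP-D3(BJ)/def2-SVP, in the gas phase, counted from the minimum at the reactant end of the path. This step's barrier is 23.4 kcal/mol and its reaction energy -8.7 kcal/mol. The saddle point has C1-C7 at 2.27 Å (bond order 0.35) and C6-C5 at 2.21 Å (bond order 0.37). The 509 steps of its class, computed alike, have a median of 49% for how far the two forming and breaking bonds have come at the saddle point, and eight of ten lie between 47% and 53%; here it is 47% on the mean: this step lies at the lower edge of that span, within a point of its end. Halved at the median of their reaction energies, -2.0 kcal/mol, these steps show a median of 48% at the saddle points of the half with the lower reaction energies and of 50% in the other half: in this class the bonds have come less far at the saddle points of the steps with the lower reaction energies; this step is of the half with the lower reaction energies. Beside two other classes computed alike, from the most downhill on, each with its median reaction energy and the median of how far the bonds have come at its saddle points: 196 steps of the kind a retro-Diels-Alder loss of dinitrogen from the bicyclic adduct of an azine and an alkene: -35.2 kcal/mol, 39%; 165 steps of the kind a hetero-Diels-Alder reaction of a heterodiene with an alkene: -29.0 kcal/mol, 35%; this step's own class, 509 steps: -2.0 kcal/mol, 49%. Within 4 points of the median of this step's class: there lie eight of ten or more of its steps, and so much a next step of the class has to allow for; less far the lower that next step's reaction energy. With the geometries unchanged, a better level, ωB97M-V/def2-TZVP, gives this step a barrier of 32.0 kcal/mol.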